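Let us begin with the bonds in `C[C:11]1=[C:3](c2ccc([N+](=O)[O-])cc2)[CH2:10][CH:7]=[CH:1][CH2:5]1>>C[c:11]1[c:3](-c2ccc([N+](=O)[O-])cc2)[cH:10][cH:7][cH:1][cH:5]1.[H][H]`: H10-H5 forms, while H10-C10 and C5-H5 break. Both hydrogens leave the ring, H10 from C10 and H5 from C5, as one molecule of dihydrogen. The ring carries two drawn double bonds, C3-C11 and C1-C7, and C10 and C5 are its two methylene carbons. C3 bears the nitrophenyl group and C11 the methyl group.

The step drawn here, read from left to right, is a loss of dihydrogen from a cyclohexa-1,4-diene to an arene.

Now let us look at the saddle point of this step, which we can quote as several different numbers, all correct. What do we write on the board as the barrier? Which kind of energy do we take, and from where do we count it? Where does the step end up?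

Let us agree on a convention: what follows is electronic energy at ωB97M-V/def2-TZVP on geometries from B3LYP-D3(BJ)/def2-SVP in the gas phase wherever nothing else is named, with each barrier counted from the reactant at its lowest located minimum. For the saddle point, the calculation gives a barrier in electronic energy above the reactant at its lowest located minimum at ωB97M-V/def2-TZVP//B3LYP-D3(BJ)/def2-SVP in the gas phase that comes to 49.8 kcal/mol.

Let us now walk through the kinds of energy, one line at a time. Zero-point energy comes on the next line, and we write a barrier in electronic energy with zero-point energy above the reactant at its lowest located minimum at ωB97M-V/def2-TZVP//B3LYP-D3(BJ)/def2-SVP in the gas phase that comes to 45.4 kcal/mol. Going from electronic energy to electronic energy with zero-point energy at B3LYP-D3(BJ)/def2-SVP in the gas phase lowers the barrier, counted from the reactant at its lowest located minimum, by 4.4 kcal/mol.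

The enthalpy of activation is the enthalpy of the saddle point minus that of the reactant, with zero-point and thermal energy included in both. On the enthalpy line stands a barrier in enthalpy above the reactant at its lowest located minimum at ωB97M-V/def2-TZVP//B3LYP-D3(BJ)/def2-SVP in the gas phase that comes to 44.8 kcal/mol.

Next we turn to free energy, with every mode treated as harmonic. Our board then carries a barrier in free energy (harmonic, 1 atm) above the reactant at its lowest located minimum at ωB97M-V/def2-TZVP//B3LYP-D3(BJ)/def2-SVP in the gas phase that comes to 46.3 kcal/mol. What happens when the low modes are treated after Grimme? The line now holds a barrier in free energy (low modes after Grimme, 1 atm) above the reactant at its lowest located minimum at ωB97M-V/def2-TZVP//B3LYP-D3(BJ)/def2-SVP in the gas phase that comes to 46.0 kcal/mol.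

The last thing to change on our board is the standard state. In the harmonic treatment, that gives a barrier in free energy (harmonic, 1 M) above the reactant at its lowest located minimum at ωB97M-V/def2-TZVP//B3LYP-D3(BJ)/def2-SVP in the gas phase that comes to 46.3 kcal/mol. With the low modes after Grimme, we have a barrier in free energy (low modes after Grimme, 1 M) above the reactant at its lowest located minimum at ωB97M-V/def2-TZVP//B3LYP-D3(BJ)/def2-SVP in the gas phase that comes to 46.0 kcal/mol.

Now the starting point of the count. One molecule goes in on the left, and up to here we have kept the zero we agreed on. The minimum at the reactant end of the path is a starting point of its own. Counted from it, the calculation has a barrier in electronic energy above the minimum at the reactant end of the path at ωB97M-V/def2-TZVP//B3LYP-D3(BJ)/def2-SVP in the gas phase that comes to 49.8 kcal/mol.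

Where does the step lead? The step shows a reaction energy in electronic energy between the minima at the two ends of the path at B3LYP-D3(BJ)/def2-SVP in the gas phase that comes to -2.3 kcal/mol. The step has a reaction energy in electronic energy between the minima at the two ends of the path at ωB97M-V/def2-TZVP//B3LYP-D3(BJ)/def2-SVP in the gas phase that comes to 0.5 kcal/mol.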